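Question: for the step `[CH:2]#[N+:1][S-:9].CN(C)C(=O)[CH:5]=[C:4](C)C>>CN(C)C(=O)[C@@H:5]1[S:9][N:1]=[CH:2][C:4]1(C)C`, which bonds are made, which are lost, and how does this step stand within its class?

As drawn, from left to right, this step is a 1,3-dipolar cycloaddition of a nitrile sulfide to an alkene.

The bonds to be made are C2-C4 and S9-C5, each a new bond between the two molecules. C2-N1 drops to a double bond and C4-C5 drops to a single bond; none of the drawn connections between atoms is lost. The left side holds two molecules. The first, `[CH:2]#[N+:1][S-:9]`, is an open chain of three heavy atoms: C2 carries one hydrogen and is triple-bonded to N1, which bears a formal positive charge, and N1 is singly bonded to S9, which bears a formal negative charge. The second, `C[C:4](C)=[CH:5]C(=O)N(C)C`, is an amide: C4 and C5 are joined by a double bond, C4 carries two methyl groups, and C5 carries one hydrogen and the carbonyl carbon of the dimethylamide group. The right side holds one molecule, `CN(C)C(=O)[C@@H:5]1[S:9][N:1]=[CH:2][C:4]1(C)C`, with no formal charges and a five-membered ring that runs S9, N1, C2, C4, C5 and back to S9. C5 is a stereocentre in this ring, drawn as a single configuration.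

Electronic energies in the gas phase are used throughout; both levels are run on one set of geometries, from B3LYP-D3(BJ)/def2-SVP; each reaction energy is taken between the separate, relaxed molecules of the two sides.

From B3LYP/def2-SVP to B3LYP-D3(BJ)/def2-SVP this step's reaction energy goes from -30.2 kcal/mol to -41.4 kcal/mol; the shift is -11.2 kcal/mol.

For this class (792 counted steps), the same change of level shifts the reaction energy by -10.1 kcal/mol in the median, by -11.9 kcal/mol to -8.1 kcal/mol in eight of ten; this step, one of those counted, lies inside that span.

On a further step of the class, the estimate of the reaction energy at B3LYP-D3(BJ)/def2-SVP is the value at B3LYP/def2-SVP less 10.1 kcal/mol; 2.0 kcal/mol is the margin, as far as that span reaches from the median; the margin tells how well the one level can stand in for the other in this class, not how accurate either is.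

This step by the rule: -30.2 kcal/mol less 10.1 kcal/mol comes to -40.3 kcal/mol, against -41.4 kcal/mol at B3LYP-D3(BJ)/def2-SVP, 1.1 kcal/mol away, inside the margin. On the same geometries the more reliable ωB97M-V/def2-TZVP gives this step a reaction energy of -49.3 kcal/mol.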